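`C/[N:5]=[CH:8]/[O:1][C:2](=O)C1CCCC1`

Same in both reactions: a methyl group on N5, a double bond C8-N5, one hydrogen on C8, and O1 bridging C8 to the carbonyl carbon C2. Drawn out for the cyclopentyl member: `C/[N:5]=[CH:8]/[O:1][C:2](=O)C1CCCC1>>C[N:5]([CH:8]=[O:1])[C:2](=O)C1CCCC1`. The phenyl member has the same skeleton: `C/[N:5]=[CH:8]/[O:1][C:2](=O)c1ccccc1>>C[N:5]([CH:8]=[O:1])[C:2](=O)c1ccccc1`.

Reading the drawings, the group on C2 travels with C2 from O1 to N5. N5-C2 forms and O1-C2 breaks in the same step, C8-O1 rises to a double bond, and C8-N5 drops to a single bond.

The one change is the group on C2: cyclopentyl in one reaction, phenyl in the other. It is attached directly to C2, an atom that gains one bond and loses another. No atom inside the group gains or loses a bond. Note to self, the open questions: what does this swap do to the barrier? How far has each bond at C2 come at the transition state? Do the charges on the reacting atoms differ? Does the end of the step move?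

Barriers come up now. Barriers are counted from the reactant at its lowest located minimum; unless something else is named they are given in electronic energy, in the gas phase, at ωB97M-V/def2-TZVP//B3LYP-D3(BJ)/def2-SVP. For this pair, going from the phenyl member to the cyclopentyl member lowers the barrier in electronic energy above the reactant at its lowest located minimum at ωB97M-V/def2-TZVP//B3LYP-D3(BJ)/def2-SVP in the gas phase by 3.4 kcal/mol, from 24.5 kcal/mol to 21.1 kcal/mol.

Next, the transition state of each member, starting from C2, the atom carrying the group. The charges are IAO charges and the bond orders are of Wiberg's kind, in the IAO basis, at B3LYP-D3(BJ)/def2-SVP. Start with N5-C2, the bond that forms at that carbon: how far has it come in the cyclopentyl member, and in the phenyl member? Then O1-C2, the bond that breaks there: how far has it gone in each? Then the charges on N5, O1 and C2, and how evenly the two bonds change. Setting cyclopentyl beside phenyl, the two members are about the same in the mean share of their change in bond order that the two forming and breaking bonds have made, the charge on N5, the charge on O1, the charge on C2 and the synchronicity, all at the transition state. As for where the saddle point sits on the path, the transition state is central in both members.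

Now the end of the step. The products are `C[N:5]([CH:8]=[O:1])[C:2](=O)C1CCCC1` and `C[N:5]([CH:8]=[O:1])[C:2](=O)c1ccccc1`, each with N5 bonded to the methyl group, to C8 and to C2. Over the whole step, the reaction energy in electronic energy between the separate, relaxed molecules of the two sides at ωB97M-V/def2-TZVP//B3LYP-D3(BJ)/def2-SVP in the gas phase for the phenyl member, -18.0 kcal/mol, and that for the cyclopentyl member, -18.7 kcal/mol, are about the same.

A second pair of barriers to keep beside the pair above: the barrier in electronic energy above the reactant at its lowest located minimum at B3LYP-D3(BJ)/def2-SVP in the gas phase for the phenyl member, 22.7 kcal/mol, is higher than that for the cyclopentyl member, 19.2 kcal/mol.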